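Let us start with what stands on the board: `[CH2:3]=[N+:4]=[N-:9]` and `CC(C)[C:7]#[C:8]C`. On the left we have diazomethane, with the methylene carbon C3, the central nitrogen N4 carrying the formal positive charge and the terminal nitrogen N9 carrying the formal negative charge. On the right we have an internal alkyne. C7 bears an isopropyl group, C8 bears a methyl group, and neither alkyne carbon carries a hydrogen. Each end of the dipole can go to either end of the triple bond, and there the fork opens.

We draw path 1 as `[CH2:3]=[N+:4]=[N-:9].CC(C)[C:7]#[C:8]C>>CC(C)[C:7]1=[C:8](C)[CH2:3][N:4]=[N:9]1`. Here C3-C8 forms and N9-C7 forms. We draw path 2 as `[CH2:3]=[N+:4]=[N-:9].CC(C)[C:7]#[C:8]C>>CC(C)[C:7]1=[C:8](C)[N:9]=[N:4][CH2:3]1`. Here the partners are exchanged: C3-C7 forms and N9-C8 forms. In both drawings C3-N4 drops to a single bond, and the triple bond between C7 and C8 ends up as the double bond of a five-membered ring. On path 1 the isopropyl-bearing ring carbon is bonded to N9; on path 2 the methyl-bearing ring carbon is.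

What would one guess from these drawings alone? The forecaster reasoned that the new carbon-carbon bond would run ahead of the new carbon-nitrogen bond. It reasoned that the alkyne carbon chosen by C3 should then decide the matter. The forecaster argued that on path 2 the methylene end would be pushed into the isopropyl group at C7. It argued that on path 1 the isopropyl group would stand beside the loosely formed carbon-nitrogen bond, where it should matter less. It thought that the isopropyl group would be a slightly better donor than the methyl group and that C8 would be a little more open to the dipole carbon. The forecaster expected that path 1 would have the lower barrier.

Unless something else is named, barriers are counted from the separated molecules and given in electronic energy, in the gas phase, at ωB97M-V/def2-TZVP//B3LYP-D3(BJ)/def2-SVP. The blind forecast that path 1 would have the lower barrier does not hold: the barrier in electronic energy above the separated molecules at ωB97M-V/def2-TZVP//B3LYP-D3(BJ)/def2-SVP in the gas phase on path 1, 19.4 kcal/mol, and that on path 2, 19.6 kcal/mol, are about the same.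

We now walk each path to its transition state. On both paths the reacting atoms form a ring of five atoms there. Bond orders are Wiberg bond orders in the IAO basis and charges are IAO charges, at B3LYP-D3(BJ)/def2-SVP. How far have the two new bonds come at each saddle point? C3-C8 stands at 29% of its change in bond order at the transition state of path 1, and N9-C7 stands at 22% of its change in bond order. Over on the other path, C3-C7 stands at 30% of its change in bond order at the transition state of path 2, and N9-C8 stands at 22% of its change in bond order. The transition state is early in both paths.

Now we put the two saddle points next to each other. The barrier in electronic energy above the separated molecules at ωB97M-V/def2-TZVP//B3LYP-D3(BJ)/def2-SVP in the gas phase of path 2 and that of path 1 lie 0.2 kcal/mol apart, which counts as about the same, and path 1 and path 2 lie too close to name a winner.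

What can we still ask of the two transition states? We can start with the atoms of the dipole ends. The two paths are about the same in the charge on C3 and the charge on N9, all at the transition state. The alkyne carbons are the next place to look. Path 1 has C8 with a charge of -0.08 e at the transition state of path 1 and C7 with a charge of -0.09 e. Path 2 has C7 with a charge of -0.09 e at the transition state of path 2 and C8 with a charge of -0.08 e.

At the end of each path stands its ring, `CC1=C(C(C)C)N=NC1` on path 1 and `CC1=C(C(C)C)CN=N1` on path 2. For the overall change, the reaction energy in electronic energy between the separate, relaxed molecules of the two sides at ωB97M-V/def2-TZVP//B3LYP-D3(BJ)/def2-SVP in the gas phase on path 1, -56.3 kcal/mol, and that on path 2, -55.9 kcal/mol, are about the same.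

One comparison remains on the board, and it goes back to the barriers. The barrier in electronic energy above the separated molecules at B3LYP-D3(BJ)/def2-SVP in the gas phase on path 1, 16.1 kcal/mol, and that on path 2, 16.2 kcal/mol, are about the same.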